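`N#C/[CH:4]=[CH:7]/[CH:9]=[CH2:1].O=C(C(F)(F)F)[CH:8]=[CH2:5]>>N#C[C@H:4]1[CH:7]=[CH:9][CH2:1][C@H:8](C(=O)C(F)(F)F)[CH2:5]1`

`C/[CH:4]=[CH:7]/[CH:9]=[CH2:1].O=C(C(F)(F)F)[CH:8]=[CH2:5]>>C[C@@H:4]1[CH:7]=[CH:9][CH2:1][C@@H:8](C(=O)C(F)(F)F)[CH2:5]1`

Taken from left to right as drawn, the one reaction is a Diels-Alder reaction and so is the other.

Single change between the two drawings: the cyano member has a cyano group where the methyl member has a methyl group. The bond changes are the same in both, so I note them once. Left-hand side: two separate molecules. One is a chain of four carbons in the order C1, C9, C7, C4, with double bonds C1-C9 and C7-C4. The other molecule has the double bond C8-C5 and a trifluoroacetyl group on C8. Right-hand side: one molecule, with a ring of six carbons running C1, C9, C7, C4, C5, C8.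

Two bonds are new on the right: C1-C8 forms, and C4-C5 forms. These tie the two molecules into the ring. C1-C9 drops to a single bond, C7-C4 drops to a single bond, and C8-C5 drops to a single bond. C9-C7 rises to a double bond, the one double bond in the ring. No bond is cut outright; what is gone is the double-bond status of those three.

Where the changed group sits: directly on C4 on both sides, an atom whose bonds change. On the left, C4 is a doubly bonded chain end. On the right, C4 is a ring carbon bonded to C7 and C5.

Structures are not part of the comparison: reactants and products are those optimised at B3LYP-D3(BJ)/def2-SVP for both levels; both reaction energies are defined alike: the difference between the separate, relaxed molecules of the two sides, with the left-hand side subtracted; only the level changes; the reaction energies stay electronic and in the gas phase; two reaction energies within 1.0 kcal/mol of each other are too close to call; otherwise the more negative one is named as the lower.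

The reaction energies at B3LYP-D3(BJ)/def2-SVP are -41.0 kcal/mol (the cyano member) and -44.3 kcal/mol (the methyl member): a difference of 3.3 kcal/mol, and the methyl member lies lower.

Taken at B3LYP-D3(BJ)/def2-TZVP, the reaction energy is -33.1 kcal/mol in the cyano member's case and -35.7 kcal/mol in the methyl member's, so that the methyl member lies 2.6 kcal/mol lower.

Subtracting the cyano member's reaction energy from the methyl member's gives the energy of a formal exchange: the methyl member's reaction forwards, the cyano member's backwards.

From B3LYP-D3(BJ)/def2-SVP to B3LYP-D3(BJ)/def2-TZVP, +7.9 kcal/mol is the shift of the cyano member's reaction energy and +8.6 kcal/mol that of the methyl member's; with its sign, the difference is -3.3 kcal/mol before and -2.6 kcal/mol after the change, 0.7 kcal/mol apart.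

For 3,580 pairs from 3,825 reactions of the class, one reaction energy shifts by 7.7 kcal/mol and a pair's difference by 0.4 kcal/mol (median sizes); in eight pairs out of ten the difference changes by 0.9 kcal/mol at most; of 2,304 pairs with a lower member at B3LYP-D3(BJ)/def2-SVP, that member is still the lower at B3LYP-D3(BJ)/def2-TZVP in 2,049, the other one in 27, and the call is too close in 228; this pair was itself counted.

Given a further pair from this class, take the difference at B3LYP-D3(BJ)/def2-TZVP to be its value at B3LYP-D3(BJ)/def2-SVP: within 0.9 kcal/mol of that value eight times out of ten; of the 2,304 ranked pairs the ranking survives in 2,049; single reaction energies are shifted at least twice as much, 7.7 kcal/mol against 0.4 kcal/mol in the median; the counts compare one setting with the other and give no verdict on either level.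

In this pair the difference changes by 0.7 kcal/mol, within the rule's 0.9 kcal/mol; the ranking is the same both times: the methyl member lies lower at B3LYP-D3(BJ)/def2-SVP and at B3LYP-D3(BJ)/def2-TZVP.

How often such an estimate holds was counted on some computed cases of the class; for further cases it may hold less often.

B3LYP-D3(BJ)/def2-TZVP puts the reaction energies too high: on the same geometries ωB97M-V/def2-TZVP gives -43.7 kcal/mol for the cyano member and -45.3 kcal/mol for the methyl member.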